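The forecaster saw the structures and the bonds that change, and it saw no number of the calculation. Drawn out, the reaction is `C[B:5](C)[O:6][C:3](C(F)(F)F)=[CH2:8].[CH2:1]=[O:4]>>C[B:5](C)[O:4][CH2:1][CH2:8][C:3](C(F)(F)F)=[O:6]`. The step drawn here, read from left to right, is an aldol addition of a boron enolate to an aldehyde over a ring of six in which boron passes from the enolate's oxygen to the aldehyde's. Partner A is `[CH2:8]=[C:3]([O:6][B:5](C)C)C(F)(F)F`, which bears C3, B5, O6 and C8, and partner B is `[CH2:1]=[O:4]`, which bears C1 and O4.

In partner A, B5 carries two methyl groups and is bonded to O6. O6 is bonded to C3, which carries the trifluoromethyl group and is double-bonded to C8, a methylene end. In partner B, C1 is double-bonded to O4. Reading across the arrow, C8-C1 forms and B5-O4 forms, while O6-B5 breaks. C3-O6 rises to a double bond, and C8-C3 and O4-C1 each drop to a single bond. In the product, B5 sits on O4, C1 is joined to C8, and O6 is a ketone oxygen on C3. The six atoms C1, C8, C3, O6, B5 and O4 make up the ring through which these changes pass.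

The forecaster reasoned that boron coordination would precede and drive formation of the new carbon-carbon bond, which should leave B5-O4 substantially formed at the transition state. It reasoned that boron would be tetracoordinate in the ring and that O6-B5 would break late, so that this bond should stay close to its length in partner A. The forecaster concluded that boron transfer would be advanced and carbon-carbon bonding incomplete, and that the transition state would sit in the middle of the path. The forecaster thought that the trifluoromethyl group would make C8 a poorer nucleophile than in an ordinary enolate, which should raise the barrier somewhat. It argued that partner B would be a strongly electrophilic carbonyl partner, and that the dimethylboron centre would be a strong Lewis acid pulling electron density from C1. The forecaster assumed that O4 would already be associated with B5 in the complex of the two partners, and it judged that the barrier above that complex would come from the balance of these effects.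

In the calculation the reacting atoms form a ring of six atoms at the saddle point, and the shape is a chair: they lie roughly as in the chair form of cyclohexane, not as in its boat form. That structure has a single imaginary frequency of 171i cm-1. Of the stretching of the three forming and breaking bonds in the imaginary mode, C8-C1 makes up 94%, while of the stretching of the three forming and breaking bonds in the imaginary mode, B5-O4 makes up 4%. The third share belongs to the bond that breaks: of the stretching of the three forming and breaking bonds in the imaginary mode, O6-B5 makes up 2%.

The carbon-carbon bond in the making has a C8-C1 distance of 2.33 Å at the transition state, and the product has a C8-C1 distance of 1.54 Å at the product end of the path. For the new boron-oxygen bond, the calculation has a B5-O4 distance of 1.37 Å and a B5-O4 distance of 1.60 Å at the transition state. The forecast of 1.65 Å for B5-O4 is 0.05 Å longer than the calculated value and counts as a hit. The path opens with an O6-B5 distance of 1.39 Å at the reactant end of the path on the old boron-oxygen bond and reaches an O6-B5 distance of 1.53 Å at the transition state. The forecast of 1.48 Å for O6-B5 is 0.05 Å shorter than the calculated value and counts as a hit. Side by side, B5-O4 at the transition state, 1.60 Å, is longer than O6-B5, 1.53 Å.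

Next comes the question of how far each bond has come, and here charges are IAO charges and bond orders are Wiberg bond orders in the IAO basis, at B3LYP-D3(BJ)/def2-SVP. The three bonds that form or break carry a bond order of 0.27 for C8-C1 at the transition state, a bond order of 0.66 for B5-O4 and a bond order of 0.76 for O6-B5. The other three bonds of the ring carry a bond order of 1.28 for C3-O6, a bond order of 1.52 for C8-C3 and a bond order of 1.53 for O4-C1. Expressed as progress, C8-C1 stands at 28% of its change in bond order, B5-O4 stands at 53% of its change in bond order, and O6-B5 stands at 32% of its change in bond order. B5-O4 is further along than O6-B5 at the transition state, and at the transition state, O6-B5 and C8-C1 are about equally far along. The three forming and breaking bonds have made 38% of their change in bond order on average at the transition state. The blind forecast that the transition state would be central does not hold: the saddle point is early.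

Charge also passes between the two molecules: partner B has given up 0.13 e of charge at the transition state, and partner A has taken up 0.13 e of charge at the transition state. The two atoms of the new boron-oxygen bond show it individually. B5 bears a charge of 0.43 e on B5 at the reactant end of the path and a charge of 0.35 e on B5 at the transition state. O4 bears a charge of -0.35 e on O4 at the reactant end of the path and a charge of -0.28 e on O4 at the transition state.

That leaves the energies, and unless something else is named, an energy here is an electronic energy at ωB97M-V/def2-TZVP on geometries from B3LYP-D3(BJ)/def2-SVP in the gas phase, and a barrier is counted from the complex of the two partners. Across the whole step the calculation sets a reaction energy in electronic energy between the minima at the two ends of the path at ωB97M-V/def2-TZVP//B3LYP-D3(BJ)/def2-SVP in the gas phase that comes to -23.6 kcal/mol. The climb to the saddle point is a barrier in electronic energy above the complex of the two partners at ωB97M-V/def2-TZVP//B3LYP-D3(BJ)/def2-SVP in the gas phase that comes to 8.4 kcal/mol. The blind forecast of 12.0 kcal/mol for the barrier in electronic energy above the complex of the two partners at ωB97M-V/def2-TZVP//B3LYP-D3(BJ)/def2-SVP in the gas phase lies 3.6 kcal/mol over the calculated value.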